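At the reactant end of the path, before any bond has started to change, there are two separate molecules, `O=c1o[cH:9][cH:1][cH:5][c:3]1F` and `CO[C:6]#[C:2]C`. The path ends in a single molecule, `CO[C:6]1=[C:2](C)[C@H:9]2OC(=O)[C@:3]1(F)[CH:5]=[CH:1]2`. As drawn, from left to right, this step is a Diels-Alder reaction of a 2-pyrone with an alkyne.

What is the ring partner? It is a six-membered ring of five carbons and one oxygen. Going round from the ring oxygen, the atoms are C9, C1, C5, C3 and the carbonyl carbon, which closes back onto that oxygen. Written with localised bonds, the ring has double bonds at C3-C5 and C1-C9, and a single bond at C5-C1.

What do its reacting atoms bear? C3 carries the fluorine and is bonded to the carbonyl carbon. C9 carries one hydrogen and is bonded to the ring oxygen. Each of C5 and C1 carries one hydrogen.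

What is the alkyne partner? Its triple bond is C6-C2, and its two ends carry different groups. C6 bears the methoxy group, joined through oxygen, and C2 bears the methyl group.

Which atoms meet? C3 joins C6, and C9 joins C2. Two bonds form, C3-C6 and C9-C2, and the drawing has no bond that breaks. The ring oxygen stays on C9, and the carbonyl carbon stays on C3.

What becomes of the other bonds between these atoms? C3-C5 drops to a single bond. C1-C9 drops to a single bond. C5-C1 rises to a double bond. C6-C2 goes from a triple bond to a double bond.

What does the product look like at these atoms? C3 and C9 are now bridgeheads, linked by three bridges of two atoms each. One bridge is C6 and C2, with the methoxy and methyl groups still in place. One is C5 and C1, each with its hydrogen. The third is the carbonyl carbon and the ring oxygen. C3 now has four neighbours: the fluorine, the carbonyl carbon, C5 and C6. C9 also has four: its hydrogen, the ring oxygen, C1 and C2.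

How far a bond has come means the share that it has made of its change in Wiberg bond order between the path's two ends; energies are electronic, at B3LYP-D3(BJ)/def2-SVP, in the gas phase, counted from the complex of the two partners. 25.5 kcal/mol is the barrier, -33.3 kcal/mol the reaction energy. The saddle point in numbers: C3-C6 2.41 Å (bond order 0.21) and C9-C2 2.12 Å (bond order 0.39). The 375 steps of its class, computed alike, have a median of 33% for how far the two forming bonds have come at the saddle point, and eight of ten lie between 31% and 34%; here it is 31% on the mean: this step lies at the lower edge of that span, within a point of its end. Of these steps the half with a reaction energy of -32.2 kcal/mol or under has its saddle points at a median of 32%, the other half at 34%: in this class the bonds have come less far at the saddle points of the more downhill steps; this step is of the more downhill half. Its class beside two others computed alike, in the order of their median reaction energies; each gives that median and the median of how far the bonds have come at the saddle points: an allylboration of an aldehyde, 88 steps: -35.9 kcal/mol, 38%; this step's class, 375 steps: -32.2 kcal/mol, 33%; a [2+2] cycloreversion of a 4-alkylidene beta-lactone to two ketenes, 54 steps: +24.5 kcal/mol, 57%. Eight of ten or more of the steps of this step's class keep within 2 points of its median; allow for as much on a next step of the class; less far the more downhill that next step is.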